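How high is the barrier for this step on palladium? The drawing runs from the alkene complex to the alkyl complex: `[Pd:3]<-1(<-[CH2:5]=[CH2:4]1)(<-[P:6](c1ccccc1)(c1ccccc1)c1ccccc1)([c:1]1cncc(Cl)c1NNC(=O)CCCCc1ccccc1)[Br:2]>>[Pd:3]<-1([CH2:4][CH2:5][c:1]12cncc(c2NNC(=O)CCCCc1ccccc1)Cl)(<-[P:6](c1ccccc1)(c1ccccc1)c1ccccc1)[Br:2]`. Arrows in the drawing mark atoms through which ligands lend electrons to the metal, and neighbouring carbons with arrows are held side-on as one unit. The change drawn is an insertion of an alkene into a bond between palladium and an aryl carbon. As drawn, C1-C5 forms, Pd3-C5 breaks, C4-C5 drops from a double to a single bond, Pd3-C4 goes from a dative to a single bond and Pd3-C1 loosens. OrbMol v2 (a neural network potential) gave geometries and energies. The aryl group on Pd3 is a pyridine ring bonded through C1, with a hydrazide chain on the ring carbon next to C1 and a chlorine atom on the ring carbon beyond it; the chain ends in a phenyl ring. The ligands on Pd3 at the start include triphenylphosphine and bromide. At the start C1 stands across Pd3 from Br2, at the end C4 from P6, and no rearranged form was examined. At the start the alkene already lies in the plane of the other ligands, and the cost of turning it from an upright form is not counted.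

The forecaster saw the drawing, the kind of step, the method and a note on the starting form, but no number. The forecaster took the bromide across from C1 to be a weak pull on that bond, and so read Pd3-C1 as short and strong at the start. The alkene seemed already aligned for the aryl carbon to shift onto it, with little turning left to do, and the phosphine opposite was thought to loosen the alkene's hold in a way that helped the change. The forecaster judged that a neutral complex left the metal less electrophilic and the alkene less activated, which pointed to a moderate barrier. It reasoned that the electron-poor chlorinated pyridine made C1 a poorer migrating nucleophile and pushed the barrier up a little, while the donating hydrazide nitrogen beside C1 partly offset this. It judged that the neighbouring group added crowding, yet reasoned that the other position beside C1 carried only hydrogen, so the ring could turn out of the plane and tilt toward C5. A hydrogen bond from the hydrazide to the bromide seemed able to stabilise the start and add a little to the barrier. The saddle point was pictured as early to central, with the aryl carbon bridging and keeping substantial contact with the metal.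

C1-C5 is 1.96 Å at the saddle, against 2.70 Å at the start and 1.53 Å at the end. For C1-C5 in the transition structure the guess came to 2.02 Å, 0.06 Å too long. At the start Pd3-C1 is 2.02 Å, at the saddle point 2.10 Å. For Pd3-C1 in the transition structure the guess, 2.10 Å, equals what was computed. At the transition state Pd3-C5 comes to 2.43 Å; it is 2.41 Å at the start and 2.71 Å at the end. C4-C5 moves from 1.35 Å at the start to 1.42 Å in the transition state and to 1.52 Å at the end. Pd3-C4 passes from 2.09 Å at the saddle to 2.03 Å at the end. Pd3-P6 stands at 2.35 Å in the transition state, against 2.29 Å at the start and 2.46 Å at the end. Pd3-Br2 is 2.54 Å at the start, 2.47 Å at the saddle and 2.44 Å at the end. The angle C1-Pd3-C4 moves from 107° at the start to 86° in the transition state. OrbMol v2 imitates ωB97M-V/def2-TZVPD, and a small network trained at this level on similar steps corrected its electronic energies. C1 stays on Pd3 at the end in a looser hold, drawn as an arrow. Gas-phase electronic energy is meant, measured from the first minimum. The step carries an activation barrier of 15.5 kcal/mol. One starting conformer stands behind the barrier. End minus start comes to 0.1 kcal/mol, and the two count as level. For the barrier the forecast was 19.0 kcal/mol, 3.5 kcal/mol too high. Only this one step of the cycle was calculated.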